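Two bonds have to be made in `C[CH:6]=[N+:4]=[N-:7].C[C:8](C1CCCC1)=[CH2:3]>>C[C@@H:6]1[N:4]=[N:7][C@:8](C)(C2CCCC2)[CH2:3]1`: C6-C3 and N7-C8.

As drawn, from left to right, this step is a 1,3-dipolar cycloaddition of a diazo compound to an alkene.

The labels can be checked against the drawing, and a sceptic checks them. In the diazo compound `C[CH:6]=[N+:4]=[N-:7]`, C6 carries a methyl group and one hydrogen, and it is joined to N4, the central nitrogen, which is in turn joined to the terminal nitrogen N7. N4 bears the formal positive charge and N7 the formal negative charge. In the alkene `C[C:8](C1CCCC1)=[CH2:3]`, C3 is a methylene end, and C8 carries a methyl group and a cyclopentyl group. C6-C3 joins the carbon of the diazo compound to the methylene end, and N7-C8 joins the terminal nitrogen to the alkene carbon with the two substituents.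

The product `C[C@H:6]1[CH2:3][C@@:8](C)(C2CCCC2)[N:7]=[N:4]1` holds a ring of five atoms, two of them nitrogen. Its atoms run C6, N4, N7, C8, C3 and back to C6. C6-N4 drops to a single bond, and C3-C8 drops to a single bond. C6 and C8 are both stereocentres in the drawing.

A drawing gives no height and no distance, and a sceptic accepts neither on faith. The setting, unless another is named: electronic energy, B3LYP-D3(BJ)/def2-SVP, the gas phase, with a barrier measured from the complex of the two partners. Bond orders are Wiberg bond orders in the IAO basis.

Start with the atoms themselves: what separates C6 from C3, and N7 from C8, on the climb? Once 25% of the stretch of the path in which the bonds change lies behind, the electronic energy at B3LYP-D3(BJ)/def2-SVP in the gas phase has come to 15.0 kcal/mol above the complex of the two partners; C6-C3 measures 2.38 Å (bond order 0.21), N7-C8 measures 2.42 Å (0.16).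

Where, on that stretch, does the transition state lie? The transition state lies at 35% of the stretch of the path in which the bonds change.

How high does it stand? The calculation gives a barrier of 16.3 kcal/mol at B3LYP-D3(BJ)/def2-SVP in the gas phase, in electronic energy, above the complex of the two partners. Beside that figure stands a barrier of 18.7 kcal/mol at ωB97M-V/def2-TZVP//B3LYP-D3(BJ)/def2-SVP in the gas phase, in electronic energy, above the complex of the two partners.

How much of the two forming bonds, C6-C3 and N7-C8, exists at that saddle point? The two forming bonds have made 31% of their change in bond order at the transition state, on average: by that measure (under 40% early, over 60% late) it is early; where it lies on the way, in per cent of the stretch, is another measure. Along the path the bonds change in one stage.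

One more look at the same atoms, on the far side of the saddle point: what stands between C6 and C3 now, and between N7 and C8? Once 49% of the stretch of the path in which the bonds change lies behind, the electronic energy at B3LYP-D3(BJ)/def2-SVP in the gas phase has come to 13.1 kcal/mol above the complex of the two partners; C6-C3 measures 2.08 Å (bond order 0.57), N7-C8 measures 2.19 Å (0.43).

The path goes on beyond the point at 49% of that stretch: the energy there is still 44.9 kcal/mol above the minimum at the product end of the path. The calculation finds a reaction energy of -31.8 kcal/mol at B3LYP-D3(BJ)/def2-SVP in the gas phase, in electronic energy, between the minima at the two ends of the path. On the same geometries the more reliable ωB97M-V/def2-TZVP gives this step a reaction energy of -39.6 kcal/mol.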